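`CC(=O)[C:7]#[N+:1][S-:6].CO[C@H](C)[CH:4]=[O:2]`

Two bonds have to be made here, C7-O2 and S6-C4, and no bond is drawn as broken. C7-N1 is a triple bond in the drawing of the reactant and a double bond in the drawing of the product, and O2-C4 drops to a single bond. The reaction as drawn is `CC(=O)[C:7]#[N+:1][S-:6].CO[C@H](C)[CH:4]=[O:2]>>CO[C@H](C)[C@@H:4]1[S:6][N:1]=[C:7](C(C)=O)[O:2]1`.

As drawn, from left to right, this step is a 1,3-dipolar cycloaddition of a nitrile sulfide to a carbonyl group.

In `CC(=O)[C:7]#[N+:1][S-:6]` a chain runs through C7 and N1 to S6. C7 carries the acetyl group, N1 bears the positive formal charge and S6 the negative one. In `CO[C@H](C)[CH:4]=[O:2]` the carbonyl group is O2 double-bonded to C4. C4 also carries a hydrogen and is joined to a stereocentre that holds a methyl group and a methoxy group. The two ends of the chain have to reach the two atoms of the carbonyl group: C7 is bonded to O2 in the drawing of the product, and S6 to C4. The product `CO[C@H](C)[C@H:4]1[O:2][C:7](C(C)=O)=[N:1][S:6]1` holds a five-membered ring. That ring runs from C4 through S6, N1, C7 and O2 back to C4. The acetyl group stays on C7, and C4 is now a stereocentre as well. The formal charges on N1 and S6 are gone from the drawing of the product.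

Now the energies and the bond orders. The setting, unless another is named: electronic energy, B3LYP-D3(BJ)/def2-SVP, the gas phase, with a barrier measured from the complex of the two partners. The bond orders are of Wiberg's kind, in the IAO basis. The atoms to watch are C7 and S6 on one side, O2 and C4 on the other. How far apart do C7 and O2 stand, and S6 and C4, near the start of the stretch in which the bonds change? At 3% of the stretch of the path in which the bonds change, the electronic energy at B3LYP-D3(BJ)/def2-SVP in the gas phase is 2.5 kcal/mol above the complex of the two partners, with C7-O2 at 2.54 Å (bond order 0.04), S6-C4 at 2.87 Å (0.11).

The path runs in one stage. Where does the transition state lie? The transition state is reached at 50% of the stretch of the path in which the bonds change.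

How far have the bond changes come at the transition state? Judged by how far the bond changes have come at the transition state, 33% on average (under 40% early, over 60% late), the transition state is early; the per cent of the stretch says where it lies on the way, which is another measure.

How high is the barrier? The calculation puts it at an 8.9 kcal/mol barrier in electronic energy above the complex of the two partners at B3LYP-D3(BJ)/def2-SVP in the gas phase. Beside it stands a 9.6 kcal/mol barrier in electronic energy above the complex of the two partners at ωB97M-V/def2-TZVP//B3LYP-D3(BJ)/def2-SVP in the gas phase.

The four atoms to look at stay C7, O2, S6 and C4. Further along the path, how far apart do they stand, pair by pair? At 75% of the stretch of the path in which the bonds change, the electronic energy at B3LYP-D3(BJ)/def2-SVP in the gas phase is 0.3 kcal/mol below the complex of the two partners, with C7-O2 at 1.67 Å (bond order 0.69), S6-C4 at 2.28 Å (0.68).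

The point at 75% of that stretch is not the path's end: its energy stands 25.1 kcal/mol above the minimum at the product end of the path. The step comes out with a -25.4 kcal/mol reaction energy in electronic energy between the minima at the two ends of the path at B3LYP-D3(BJ)/def2-SVP in the gas phase. For steps much like this one the more reliable ωB97M-V/def2-TZVP puts the reaction energy about 10 kcal/mol lower than B3LYP-D3(BJ)/def2-SVP does, which would make it about -35 kcal/mol for this step.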